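The bonds to be made and broken can be read, by their atom labels, from the reaction as drawn: `O=[N+]([O-])c1ccc([C:4]#[N+:6][CH2-:7])cc1.c1cc([C:9]#[CH:3])co1>>O=[N+]([O-])c1ccc([C:4]2=[N:6][CH2:7][CH:3]=[C:9]2c2ccoc2)cc1`. As drawn, from left to right, this step is a 1,3-dipolar cycloaddition of a nitrile ylide to an alkyne. Two bonds have to be made, C4-C9 and C7-C3. As drawn, every atom stays attached to the neighbours it started with, so the list of bonds to break is empty. The nitrile ylide `[CH2-:7][N+:6]#[C:4]c1ccc([N+](=O)[O-])cc1` is built around the three-atom unit of C4, N6 and C7. C4 carries a benzene ring with a nitro group para to it, and it is triply bonded to N6. N6 bears the formal positive charge of the unit and is singly bonded to C7, a methylene carbon with the formal negative charge. The alkyne `[CH:3]#[C:9]c1ccoc1` has a terminal carbon, C3, with one hydrogen. Its other alkyne carbon, C9, carries a furan ring, attached through a ring carbon two bonds from the ring oxygen. The two ends of the ylide unit, C4 and C7, are the carbons that take up the alkyne. C4 bonds to C9, so the carbon with the nitro-substituted ring meets the carbon with the furan ring. C7 bonds to C3, so the methylene carbon meets the terminal carbon. The triple bond C9-C3 becomes a double bond. The nitro group, the benzene ring and the furan ring stay as they are. The product `O=[N+]([O-])c1ccc([C:4]2=[N:6][CH2:7][CH:3]=[C:9]2c2ccoc2)cc1` contains a new five-membered ring of C4, N6, C7, C3 and C9, with a double bond from C4 to N6 and no formal charge left on N6 or C7. Electronic energies in the gas phase, barriers from the separated molecules; both levels on geometries from B3LYP-D3(BJ)/def2-SVP. Between B3LYP-D3(BJ)/def2-SVP and ωB97M-V/def2-TZVP this step's barrier moves by +5.2 kcal/mol: from 3.2 kcal/mol to 8.4 kcal/mol. For that change the class's median is +2.9 kcal/mol over 50 steps computed alike; eight of ten lie between +2.4 kcal/mol and +4.6 kcal/mol; this step lies over the upper end of that span. A next step of this class computed alike: its barrier at B3LYP-D3(BJ)/def2-SVP plus the class's median, give or take 1.7 kcal/mol, is what to expect at ωB97M-V/def2-TZVP: it held in eight of ten or more of these steps. On this step itself 3.2 kcal/mol with the median added gives 6.1 kcal/mol, 2.3 kcal/mol from the 8.4 kcal/mol at ωB97M-V/def2-TZVP: outside that allowance; with nothing added the two barriers lie 5.2 kcal/mol apart; this step is one of the 50 steps counted.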